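`C=[C:8]([C:6](C)=O)/[CH:5]=[CH:1]\C`

An acetyl group, with C6 as its carbonyl carbon, and a methylene group sit on C8 of `C=[C:8]([C:6](C)=O)/[CH:5]=[CH:1]\C`, and a methyl group sits on C1, the outer end of the C5-C1 double bond; the step leads to `C=[C:8]=[CH:5][C@H:1](C)[C:6](C)=O`. A carbon-carbon bond forms, a carbon-carbon bond breaks, a carbon-carbon single bond becomes a double bond and a carbon-carbon double bond becomes a single bond: this pattern the step shares with the other members of its class, steps that start from one molecule, all from two public data sets, all recomputed at one level. The sorting looks at the changing bonds and at which of them share an atom, at nothing beyond in the molecule; the members hold up to 10 non-hydrogen atoms. The reactant is an open-chain conjugated diene: a double bond joins C8 to its methylene carbon, a single bond joins C8 to C5, and the other double bond, between C5 and C1, is drawn with C8 and the methyl group cis. C5 and C1 each bear one hydrogen. Two atoms, C8 and C5, separate C6 from C1. The C6-C8 bond breaks and the C6-C1 bond forms, which carries the acetyl group from C8 to C1 across C5. The C8-C5 bond rises to a double bond and the C5-C1 bond drops to a single bond. At the saddle point C6, C8, C5 and C1 make up a ring of four atoms. New in the product are the C6-C1 bond and an allene unit: C8 now bears two double bonds, one to the methylene carbon and one to C5, and C1, now a stereocentre, bears the acetyl group as well as its methyl group and hydrogen. One level throughout, B3LYP-D3(BJ)/def2-SVP, gas phase, geometries and harmonic frequencies included; in this class one molecule passes through the saddle point; each barrier is taken from the minimum at the reactant end of the path. No vibration is ever at rest; what all of them keep at absolute zero is the zero-point energy, and its change enters the barrier. -2.1 kcal/mol: that is the correction of this step, whose barrier is 75.0 kcal/mol in electronic energy and 72.9 kcal/mol with zero-point energy. Among 812 steps of this class the correction runs from -3.5 kcal/mol to -1.4 kcal/mol in four cases of five, with -2.6 kcal/mol as its median; the step told here lies inside that range. A margin of 1.2 kcal/mol around the electronic barrier less 2.6 kcal/mol took in at least four in five of these steps: keep it for a further step. What the median correction gives here, 72.4 kcal/mol, misses the computed 72.9 kcal/mol by 0.5 kcal/mol: inside the margin.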